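`C/[N+:3]([CH2-:5])=[CH:6]/c1ccc(F)cc1.CC(=O)[C:4]#[CH:1]`

C6-C4 and C5-C1 are the two bonds to look for in this reaction: `C/[N+:3]([CH2-:5])=[CH:6]/c1ccc(F)cc1.CC(=O)[C:4]#[CH:1]>>CC(=O)[C:4]1=[CH:1][CH2:5][N:3](C)[C@H:6]1c1ccc(F)cc1`. The step drawn here, read from left to right, is a 1,3-dipolar cycloaddition of an azomethine ylide to an alkyne.

What is the molecule on the far left? It is the ylide, a chain of three atoms with N3 between C5 and C6. N3 carries a methyl group and bears the formal positive charge. C5 is a methylene end with the formal negative charge. C6 is joined to N3 by a double bond and carries one hydrogen and a para-fluorophenyl group. And the second molecule? It is a terminal alkyne: a triple bond joins C4 to C1, C1 carries one hydrogen, and C4 carries an acetyl group.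

What do you find on the right-hand side? One neutral molecule, built on a ring of five atoms: N3, C5, C1, C4 and C6. The new bond C6-C4 joins the aryl-bearing carbon of the ylide to the acetyl-bearing carbon of the alkyne. The new bond C5-C1 joins the methylene end to the hydrogen-bearing carbon of the alkyne. Which bonds are gone? No pair of bonded atoms comes apart. C6-N3 drops to a single bond, and C4-C1 is a double bond on this side, the one double bond in the ring. Where are the formal charges? Neither N3 nor C5 bears one here. C6 has four different partners, namely hydrogen, the aryl group, N3 and C4, and the product is drawn as one stereoisomer at that centre.

Electronic energies in the gas phase are used throughout; a reaction energy is the difference between the separate, relaxed molecules of the two sides; both levels are run on one set of geometries, from B3LYP-D3(BJ)/def2-SVP. This step's reaction energy reads -84.9 kcal/mol at M06-2X/def2-TZVP and -90.9 kcal/mol at ωB97M-V/def2-TZVP: a shift of -6.0 kcal/mol. In this class, with 482 steps counted, the shift has a median of -5.5 kcal/mol, eight of ten from -6.7 kcal/mol to -4.3 kcal/mol; among those counted, this step lies inside that span. For a further step in this class, take 5.5 kcal/mol off the value at M06-2X/def2-TZVP, and the result estimates that step's reaction energy at ωB97M-V/def2-TZVP, usually to within 1.2 kcal/mol (how far that span reaches from its median); such a margin covers the move from one level to the other and says nothing of the error left at the second. On this step: -84.9 kcal/mol less 5.5 kcal/mol gives -90.4 kcal/mol; at ωB97M-V/def2-TZVP the calculation gives -90.9 kcal/mol; the difference, 0.5 kcal/mol, is inside the margin.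

How often such an estimate holds was counted on some computed cases of the class; for further cases it may hold less often.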